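The question is which bonds change, in what sequence and at what cost in energy, in the step `C[C@@H:6]1N[C@@H:3]1[C@@H:4](C)[NH2:7]>>C[C@@H:6]1N[C@H:3]([NH2:7])[C@@H:4]1C`.

C3 and C6 are carbons of a three-membered ring closed by the ring nitrogen. C6 carries a methyl group, and C3 carries the side-chain carbon C4, which bears a methyl group and the amino nitrogen N7. In the product N7 sits on C3 and C6 is bonded to C4, so the ring now has four members: C3, C4, C6 and the ring nitrogen. Two bonds form, C6-C4 and C3-N7, and two break, C3-C6 and C4-N7. At the transition state the reacting atoms form a ring of four atoms.

From the structures the forecaster reasoned that the amino group and C6 would swap ends between C3 and C4 in a single step with no intermediate. The forecaster argued that this exchange would be costly, since two bonds would have to loosen while the new ones were only partly formed. It reasoned that opening C3-C6 would give some relief, and it expected the ring nitrogen to feed electron density into C3 as that bond went. The forecaster thought the product ring would offer little energetic pull. The forecaster judged C3-C6 the weakest of the changing bonds, and it expected that bond to be well loosened before C4-N7 had stretched much. The forecaster pictured one transition state near the middle of the path, and it expected the motion to appear as two stages around that saddle point.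

Barriers are counted from the minimum at the reactant end of the path; unless something else is named they are given in electronic energy, in the gas phase, at B3LYP-D3(BJ)/def2-SVP. Throughout, by bond order is meant the Wiberg bond order in the IAO basis.

For the atoms C3, C6 and N7 on the climb, the calculation finds that at 24% of the stretch of the path in which the bonds change the electronic energy at B3LYP-D3(BJ)/def2-SVP in the gas phase is 65.9 kcal/mol above the minimum at the reactant end of the path, with C6-C4 at 2.96 Å (bond order 0.01), C3-N7 at 2.04 Å (0.16), C3-C6 at 2.10 Å (0.50), C4-N7 at 1.48 Å (0.95).

Where does the transition state lie? The transition state lies at 55% of the stretch of the path in which the bonds change. On its position, the blind forecast that the transition state would be central holds: the four forming and breaking bonds have made 56% of their change in bond order at the transition state, on average: by that measure (under 40% early, over 60% late) it is central; where it lies on the way, in per cent of the stretch, is another measure.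

The calculation gives a 99.2 kcal/mol barrier in electronic energy above the minimum at the reactant end of the path at ωB97M-V/def2-TZVP//B3LYP-D3(BJ)/def2-SVP in the gas phase. Beside it stands a 96.2 kcal/mol barrier in electronic energy above the minimum at the reactant end of the path at B3LYP-D3(BJ)/def2-SVP in the gas phase. The blind forecast of 48.0 kcal/mol for the barrier in electronic energy above the minimum at the reactant end of the path at B3LYP-D3(BJ)/def2-SVP in the gas phase came out 48.2 kcal/mol too low.

Do the bonds change together or one after the other? The blind forecast that C3-C6 would change before C4-N7 along the path holds: along the path C4-N7 lags behind C3-C6. Along the path C3-C6 changes before C3-N7. C3-C6 reaches half of its change at 25% of the stretch of the path in which the bonds change, and C4-N7 reaches half of its change at 59% of that stretch. The blind forecast that the path would run in two stages does not hold: the path runs in one stage.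

The forming bonds C6-C4 and C3-N7 then come into view: at 100% of the stretch of the path in which the bonds change the electronic energy at B3LYP-D3(BJ)/def2-SVP in the gas phase is 36.6 kcal/mol above the minimum at the reactant end of the path, with C6-C4 at 2.20 Å (bond order 0.81), C3-N7 at 1.44 Å (1.02), C3-C6 at 2.30 Å (0.01), C4-N7 at 2.40 Å (0.04).

The point at 100% of that stretch is not the path's end: its energy stands 48.0 kcal/mol above the minimum at the product end of the path. For the whole path there is a reaction energy in electronic energy between the minima at the two ends of the path at B3LYP-D3(BJ)/def2-SVP in the gas phase that comes to -11.4 kcal/mol.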